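The bonds that have to be made and broken in this step can be read off the labelled structures: `C[C:6](=[CH2:8])[CH-:1][N+:9]#[C:2]c1cccnc1>>C[C:6]1=[CH:1][N:9]=[C:2](c2cccnc2)[CH2:8]1`. C2-C8 forms, and no bond is drawn as breaking outright. The remaining changes lie within the chain. C6-C8 drops to a single bond, C1-C6 rises to a double bond, and C2-N9 is drawn triple on the left and double on the right. In the reactant, the chain runs from the methylene end C8 through C6, C1 and N9 to C2. C6 bears the methyl group, and C2 bears the pyridine ring. Both substituents keep their places. C1 carries a formal negative charge and N9 a formal positive charge, and the product carries neither. The two ends of the chain, C8 and C2, become joined, so a ring closes. C1, N9, C2, C8 and C6 make up the five-membered ring of the product.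

As drawn, from left to right, this step is a 1,5-electrocyclisation of a C-vinyl nitrile ylide.

The saddle point of this step and the minima on both sides were optimised at B3LYP-D3(BJ)/def2-SVP, in the gas phase. Each further level is a single point on those geometries. How high does the barrier stand over the open chain, and how far does that number differ from one level to the next?

Unless something else is named, barriers are counted from the reactant at its lowest located minimum and given in electronic energy, in the gas phase, at B3LYP-D3(BJ)/def2-SVP. The step has a barrier that comes to 12.7 kcal/mol above the reactant at its lowest located minimum, in electronic energy at B3LYP-D3(BJ)/def2-SVP in the gas phase. The first single point returns a barrier that comes to 12.2 kcal/mol above the reactant at its lowest located minimum, in electronic energy at B3LYP-D3(BJ)/def2-TZVP//B3LYP-D3(BJ)/def2-SVP in the gas phase. A second single point returns a barrier that comes to 13.0 kcal/mol above the reactant at its lowest located minimum, in electronic energy at M06-2X/6-311+G(d,p)//B3LYP-D3(BJ)/def2-SVP in the gas phase. The third has a barrier that comes to 13.6 kcal/mol above the reactant at its lowest located minimum, in electronic energy at M06-2X/def2-TZVP//B3LYP-D3(BJ)/def2-SVP in the gas phase. The last single point returns a barrier that comes to 10.7 kcal/mol above the reactant at its lowest located minimum, in electronic energy at ωB97M-V/def2-TZVP//B3LYP-D3(BJ)/def2-SVP in the gas phase.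

How much energy does the closure of the ring set free, level by level? For the two minima, the calculation gives a reaction energy of -43.1 kcal/mol between the reactant and the product, each at its lowest located minimum, in electronic energy at B3LYP-D3(BJ)/def2-SVP in the gas phase. The first single point returns a reaction energy of -41.3 kcal/mol between the reactant and the product, each at its lowest located minimum, in electronic energy at B3LYP-D3(BJ)/def2-TZVP//B3LYP-D3(BJ)/def2-SVP in the gas phase. Next comes a reaction energy of -48.1 kcal/mol between the reactant and the product, each at its lowest located minimum, in electronic energy at M06-2X/6-311+G(d,p)//B3LYP-D3(BJ)/def2-SVP in the gas phase. The third single point has a reaction energy of -47.2 kcal/mol between the reactant and the product, each at its lowest located minimum, in electronic energy at M06-2X/def2-TZVP//B3LYP-D3(BJ)/def2-SVP in the gas phase. The last returns a reaction energy of -50.6 kcal/mol between the reactant and the product, each at its lowest located minimum, in electronic energy at ωB97M-V/def2-TZVP//B3LYP-D3(BJ)/def2-SVP in the gas phase.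

How far does each single-point barrier lie from the number at the level of the geometry? For the first single point, from B3LYP-D3(BJ)/def2-SVP to B3LYP-D3(BJ)/def2-TZVP//B3LYP-D3(BJ)/def2-SVP the barrier, counted from the reactant at its lowest located minimum, moves by 0.5 kcal/mol: the two values count as about the same; both barriers are in electronic energy in the gas phase. For the second, from B3LYP-D3(BJ)/def2-SVP to M06-2X/6-311+G(d,p)//B3LYP-D3(BJ)/def2-SVP the barrier, counted from the reactant at its lowest located minimum, moves by 0.3 kcal/mol: the two values count as about the same; both barriers are in electronic energy in the gas phase. For the third, from B3LYP-D3(BJ)/def2-SVP to M06-2X/def2-TZVP//B3LYP-D3(BJ)/def2-SVP the barrier, counted from the reactant at its lowest located minimum, moves by 0.9 kcal/mol: the two values count as about the same; both barriers are in electronic energy in the gas phase. For the last, from B3LYP-D3(BJ)/def2-SVP to ωB97M-V/def2-TZVP//B3LYP-D3(BJ)/def2-SVP the barrier, counted from the reactant at its lowest located minimum, falls by 2.0 kcal/mol; both barriers are in electronic energy in the gas phase.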